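The ring of four reacting atoms at the saddle point of `C=[CH2:7].C[N:2](O)[C:9]#N>>C[NH:2]O.C=[CH:7][C:9]#N` is made up of C7, H7, N2 and C9. What changes in this step is this: a carbon-carbon bond forms, a hydrogen-nitrogen bond forms, a carbon-hydrogen bond breaks and a carbon-nitrogen bond breaks; the class of this step holds steps that start from two molecules, taken from a public data set and computed anew, that share one pattern of such changes with it. In the steps of one class the same bonds change and the same ones share an atom; the members have at most 10 non-hydrogen atoms. One partner is ethene. Its carbon C7 carries H7, a further hydrogen and a double bond to the methylene end of the molecule. The other partner is built around N2, a nitrogen with three single bonds: to a methyl carbon, to the oxygen of a hydroxyl group and to C9. This C9 is the carbon of a cyano group, with a triple bond to the terminal nitrogen of that group and a single bond to N2. Both molecules are uncharged and open-chain as drawn. H7 and C7 belong to ethene, while N2 and C9 belong to the other partner, and each partner contributes one of the bonds that break. On the ethene side C7-H7 breaks, and on the other side N2-C9 breaks. The new bond C9-C7 gives acrylonitrile, in which C7 now bears the cyano group, one hydrogen and the double bond to the methylene end. The new bond N2-H7 gives methylhydroxylamine, in which N2 now bears a hydrogen in the place of the cyano group. Both barriers count from the separated molecules, at B3LYP-D3(BJ)/def2-SVP, with geometries and harmonic frequencies of that level, as ideal gases at 298.15 K and 1 atm each; in this class two molecules meet at the saddle point. A Gibbs free energy of activation adds to the electronic barrier the changes in zero-point energy, thermal enthalpy and, times minus the temperature, entropy. This step's barrier: 67.9 kcal/mol in electronic energy, 76.9 kcal/mol in free energy; the correction is +9.0 kcal/mol. The entropy term alone comes to +11.7 kcal/mol: at the saddle point two molecules move as one unit, and free motion has turned into vibration. Four in five of 130 counted steps of the class show a correction from +8.3 kcal/mol to +11.2 kcal/mol, median +9.7 kcal/mol; this step's correction lies inside that range. Adding 9.7 kcal/mol to the electronic barrier of each of these steps gave the one in free energy to within 1.5 kcal/mol in at least four cases in five: the margin to keep. Applied here the rule yields 77.6 kcal/mol, the calculation 76.9 kcal/mol; that leaves 0.7 kcal/mol, which is inside the margin. B3LYP-D3(BJ)/def2-SVP puts this step's electronic barrier too low: on the same geometries ωB97M-V/def2-TZVP gives 76.2 kcal/mol.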